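Let us take this case slowly, and begin with what the forecaster could see and what it could not. It saw the structures, the list of bonds that change, the level and the medium. It saw no energy, no length, no bond order. You are in the same position for the next few minutes.

Here is the step: `C[Si](C)(C)O[C:6]([S:3][CH2:9][CH:8]=[CH2:1])=[CH2:2]>>C[Si](C)(C)O[C:6](=[S:3])[CH2:2][CH2:1][CH:8]=[CH2:9]`. Read the reactant `C[Si](C)(C)O[C:6]([S:3][CH2:9][CH:8]=[CH2:1])=[CH2:2]` with me. C6 carries the siloxy oxygen, the sulfur S3 and a double bond to the methylene C2. S3 is joined to C9, C9 to C8, and C8 has a double bond to the methylene C1. What has to happen on the way to `[CH2:9]=[CH:8][CH2:1][CH2:2][C:6](=[S:3])O[Si](C)(C)C`? C2-C1 forms. S3-C9 breaks. C6-S3 rises to a double bond and C2-C6 drops to a single bond. C9-C8 rises to a double bond and C8-C1 drops to a single bond. The reacting atoms are C2, C6, S3, C9, C8 and C1, a ring of six atoms at the transition state, and its shape is a chair.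

How did the forecaster get from there to its guesses? The forecaster reasoned that the siloxy group on C6 should make C2 electron-rich. It thought that the oxygen lone pair would steady positive character at C6 as the bond to sulfur loosens. It expected this to bring the barrier below that of an allyl vinyl sulfide without such a group. The forecaster argued that sulfur's bonds are long and soft, so the breaking S3-C9 contact should stretch a good way beyond its usual distance. It expected the forming C2-C1 contact to be fairly long too, because the sulfur fragment would keep the two ends apart. The forecaster judged that the thiocarbonyl of the product would be a weak pi bond, so that the energy released should be limited. It concluded that the transition state would be central.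

Now the geometry. Where do the two ends stand at the saddle point? The optimised structure has C2-C1 at 2.23 Å at the transition state, on the way to C2-C1 at 1.54 Å at the product end of the path. For this distance, the blind forecast of 2.32 Å for C2-C1 at the transition state came out 0.09 Å too long, which counts as a hit. The carbon-sulfur contact starts with S3-C9 at 1.85 Å at the reactant end of the path, and the saddle point shows S3-C9 at 2.29 Å at the transition state. The forecast of 2.52 Å for S3-C9 came out 0.23 Å too long.

How high is the climb? A word on convention: barriers are counted from the minimum at the reactant end of the path; unless something else is named they are given in electronic energy, in the gas phase, at ωB97M-V/def2-TZVP//B3LYP-D3(BJ)/def2-SVP. With several functionals on one geometry, the barrier in electronic energy above the minimum at the reactant end of the path in the gas phase, always with the saddle point and the minima on both sides as optimised at B3LYP-D3(BJ)/def2-SVP, comes to 15.3 kcal/mol at B3LYP-D3(BJ)/def2-SVP, 19.6 kcal/mol at M06-2X/6-311+G(d,p), 18.8 kcal/mol at M06-2X/6-31G(d), 16.5 kcal/mol at PBE0-D3(BJ)/def2-SVP and 22.3 kcal/mol at ωB97M-V/def2-TZVP. On the barrier, then, the blind forecast of 23.0 kcal/mol for the barrier in electronic energy above the minimum at the reactant end of the path at ωB97M-V/def2-TZVP//B3LYP-D3(BJ)/def2-SVP in the gas phase came out 0.7 kcal/mol too high, which counts as a hit. The medium was varied as well: going from the gas phase to the SMD (solvation model based on density) continuum model of toluene at B3LYP-D3(BJ)/def2-SVP, in electronic energy, moves the barrier, counted from the reactant at its lowest located minimum, by 0.2 kcal/mol, which counts as about the same, and going from the gas phase to the SMD (solvation model based on density) continuum model of acetonitrile at B3LYP-D3(BJ)/def2-SVP, in electronic energy, moves the barrier, counted from the reactant at its lowest located minimum, by 0.1 kcal/mol, which counts as about the same. Across the whole step the calculation finds a reaction energy of -15.6 kcal/mol in electronic energy between the minima at the two ends of the path at ωB97M-V/def2-TZVP//B3LYP-D3(BJ)/def2-SVP in the gas phase, and the path runs in one stage.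

How far have the bonds come at the top? You need one definition: by bond order is meant the Wiberg bond order in the IAO basis, by charge the IAO charge, at B3LYP-D3(BJ)/def2-SVP. In these terms the saddle point has C2-C1 with a bond order of 0.35 at the transition state and S3-C9 with a bond order of 0.50. Measured against each bond's whole change, C2-C1 stands at 36% of its change in bond order, and S3-C9 stands at 47% of its change in bond order. Over the pair, the two forming and breaking bonds have made 42% of their change in bond order on average. As to the place of the saddle point on the path, the blind forecast that the transition state would be central holds: the transition state is central.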